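Begin with what the forecaster could see, and what it could not. It had the structures, the bonds that change, the level, the medium and the question, and it had no number of the calculation. You get the same view, so here is the step as drawn: `C[C:1](=[O:7])[C@H:3](c1ccoc1)[SiH:4](C)C>>C/[C:1]([O:7][SiH:4](C)C)=[CH:3]/c1ccoc1`. The step drawn here, read from left to right, is a 1,3-shift of a silyl group from carbon to oxygen.

What can you read off this by eye? On the left, C3 carries the furan ring, one hydrogen and Si4, and Si4 bears two methyl groups and a hydrogen of its own. C1 holds a methyl group and the carbonyl oxygen O7. On the right, O7 holds Si4, and C1 and C3 share a double bond. So Si4-C3 breaks and Si4-O7 forms, while C3-C1 rises to a double bond and C1-O7 drops to a single bond.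

What would somebody make of that with no computer at hand? The forecaster reasoned that silicon could expand its coordination and keep both bonds partly present at the saddle point. It argued that the hydrogen on Si4 would leave silicon more electrophilic and let O7 approach more easily. It also reasoned that the furan ring would spread the partial negative charge on C3 and lower the barrier. The forecaster judged the driving force large, since a strong silicon-oxygen bond would replace a weaker silicon-carbon bond. A step with that much driving force should have a saddle point resembling the reactant, so the forecaster expected an early transition state. It concluded that Si4-C3 would be only moderately stretched and that Si4-O7 would still be long. The forecaster guessed a length for each of these two bonds and a barrier height, with the furan ring and the small silyl group both helping.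

Now for the calculation, and geometry comes first. How long is the bond that has to go? The reactant has an Si4-C3 distance of 1.93 Å at the reactant end of the path. Next, move to the saddle point, which carries a single imaginary frequency of 422i cm-1. There the optimised structure has an Si4-C3 distance of 2.32 Å at the transition state; the forecast of 2.32 Å for Si4-C3 is exactly the calculated value and counts as a hit. The incoming oxygen stands at an Si4-O7 distance of 2.00 Å. The forecast of 2.02 Å for Si4-O7 is 0.02 Å longer than the calculated value and counts as a hit. The path ends with an Si4-O7 distance of 1.69 Å at the product end of the path. What does the imaginary mode move? Of the stretching of the two forming and breaking bonds in the imaginary mode, Si4-C3 makes up 67%.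

Lengths tell you where the atoms sit, so turn now to the bonds themselves. The bond orders are of Wiberg's kind, in the IAO basis and the charges are IAO charges, at B3LYP-D3(BJ)/def2-SVP. The saddle point has a bond order of 0.39 for Si4-O7 at the transition state and a bond order of 0.35 for Si4-C3. In the carbon frame you find a bond order of 1.27 for C3-C1 and a bond order of 1.42 for C1-O7. What about the charges? Si4 carries a charge of 0.97 e on Si4 at the reactant end of the path and a charge of 1.06 e on Si4 at the transition state. For O7 the pair reads a charge of -0.42 e on O7 at the reactant end of the path and a charge of -0.49 e on O7 at the transition state.

How far along are the two bonds drawn as changing? Si4-O7 has covered 50% of the way to its product bond order, and Si4-C3 has covered 57% of the way to its product bond order. On average the two forming and breaking bonds stand at 53% of their change in bond order. As for the place of the saddle point on the path, the blind forecast that the transition state would be early does not hold: the saddle point is central. Along the path the bonds change in one stage.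

That leaves the energy. The level is ωB97M-V/def2-TZVP//B3LYP-D3(BJ)/def2-SVP in the gas phase and the energies are given in enthalpy, unless something else is named; a barrier is counted from the reactant at its lowest located minimum. Where does the step end up? The calculation arrives at a reaction energy in enthalpy between the separate, relaxed molecules of the two sides at ωB97M-V/def2-TZVP//B3LYP-D3(BJ)/def2-SVP in the gas phase that comes to -12.2 kcal/mol. Does a continuum medium move the climb? Going from the gas phase to the SMD (solvation model based on density) continuum model of acetonitrile at B3LYP-D3(BJ)/def2-SVP, in electronic energy, moves the barrier, counted from the reactant at its lowest located minimum, by 0.5 kcal/mol, which counts as about the same. And how high is the climb itself? With the saddle point and the minima on both sides kept as optimised at B3LYP-D3(BJ)/def2-SVP, the barrier in enthalpy above the reactant at its lowest located minimum in the gas phase comes to 34.0 kcal/mol at B3LYP-D3(BJ)/def2-SVP, 32.9 kcal/mol at PBE0-D3(BJ)/def2-SVP, 35.9 kcal/mol at ωB97X-D/def2-SVP, 34.3 kcal/mol at ωB97X-D/def2-TZVP and 31.1 kcal/mol at ωB97M-V/def2-TZVP. The blind forecast of 27.0 kcal/mol for the barrier in enthalpy above the reactant at its lowest located minimum at ωB97M-V/def2-TZVP//B3LYP-D3(BJ)/def2-SVP in the gas phase lies 4.1 kcal/mol under the calculated value.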